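What could the forecaster see? It had the two structures, the bonds that change, the level and the medium, and it had no number of any kind. Partner A is `CC(C)[CH2:9][OH:7]`, which bears H7, O7, H9 and C9, and partner B is `[O:3]=[CH:4]O`, which bears O3 and C4. C9 carries an isopropyl group and the hydroxyl oxygen O7, while C4 carries a hydroxyl group beside its carbonyl oxygen O3. H9 has to leave C9 for C4, and H7 has to leave O7 for O3. C9-H9 and O7-H7 break, C4-H9 and O3-H7 form, C9-O7 rises to a double bond and C4-O3 drops to a single bond. At the transition state the reacting atoms make a ring of six atoms.

From these structures the forecaster reasoned that the hydroxyl group on C4 would weaken the appetite of that carbon for the incoming hydrogen. It reasoned that the whole exchange should be uphill in energy. The forecaster guessed a figure for the barrier of an uncatalysed uphill transfer of two hydrogens through a ring. The forecaster reasoned that an uphill step should have a transition state resembling the products, so the saddle point would be late. It expected H9 to be well along its path from C9 and H7 to be largely passed to O3. It guessed a length for C9-H9 and a length for O3-H7 to match.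

Each of these claims needs a number, and each number needs a stated basis. Here the level is ωB97M-V/def2-TZVP//B3LYP-D3(BJ)/def2-SVP in the gas phase and the energies are given in electronic energy, unless something else is named; a barrier is counted from the separated molecules. Is there one saddle point on the way, or a stop in between? The path has a single stage, and the saddle point carries a single imaginary frequency of 1433i cm-1. What is the difference in energy between the two sides? The calculation gives a reaction energy in electronic energy between the separate, relaxed molecules of the two sides at ωB97M-V/def2-TZVP//B3LYP-D3(BJ)/def2-SVP in the gas phase that comes to 14.3 kcal/mol.

How tall is the climb over the saddle point? One answer is a barrier of 30.5 kcal/mol in electronic energy above the separated molecules at B3LYP-D3(BJ)/def2-SVP in the gas phase. The figure that belongs to the stated basis is a barrier of 38.3 kcal/mol in electronic energy above the separated molecules at ωB97M-V/def2-TZVP//B3LYP-D3(BJ)/def2-SVP in the gas phase. The blind forecast of 42.0 kcal/mol for the barrier in electronic energy above the separated molecules at ωB97M-V/def2-TZVP//B3LYP-D3(BJ)/def2-SVP in the gas phase was 3.7 kcal/mol too high.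

What is that energy spent on? Each partner has to change shape, and the two partners also interact once they are in that shape. The electronic distortion energy of partner B at B3LYP-D3(BJ)/def2-SVP in the gas phase, 21.4 kcal/mol, is smaller than that of partner A, 60.1 kcal/mol. Set against that stands an electronic interaction energy of -50.9 kcal/mol between the two distorted partners at the transition state at B3LYP-D3(BJ)/def2-SVP in the gas phase.

Where do the moving hydrogens stand at the saddle point? The test begins with the breaking bond on partner A. The path begins with C9-H9 measuring 1.11 Å at the reactant end of the path and reaches C9-H9 measuring 1.38 Å at the transition state. The forecast of 1.38 Å for C9-H9 was exactly right, which counts as a hit.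

The bond forming on partner B needs the same check. Its end point is O3-H7 measuring 0.97 Å at the product end of the path, and the saddle point has O3-H7 measuring 1.14 Å at the transition state. The forecast of 1.10 Å for O3-H7 was 0.04 Å too short, which counts as a hit.

The ring still has two hydrogen contacts to account for. The optimised structure has C4-H9 measuring 1.32 Å and O7-H7 measuring 1.25 Å.

A common measure has to come next, and the bond orders are of Wiberg's kind, in the IAO basis and the charges are IAO charges, at B3LYP-D3(BJ)/def2-SVP. Does charge pass between the partners? Partner A has given up 0.20 e of charge at the transition state, and partner B has taken up 0.20 e of charge at the transition state. And the frontier orbitals? The gap from the HOMO of partner A to the LUMO of partner B at B3LYP-D3(BJ)/def2-SVP, 7.2 eV, is smaller than the gap from the HOMO of partner B to the LUMO of partner A at B3LYP-D3(BJ)/def2-SVP, 9.3 eV.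

How far has each bond come? On the forming side, the bond order of C4-H9 at the transition state, 0.50, and that of O3-H7, 0.49, are about the same. On the breaking side, the bond order of C9-H9 at the transition state, 0.43, and that of O7-H7, 0.38, are about the same. The two carbon-oxygen bonds of the ring show a C9-O7 bond order of 1.35 at the transition state and a C4-O3 bond order of 1.26. One question remains: do the four bonds of the hydrogen transfers keep pace with one another, and where do they stand on the way? On average the four forming and breaking bonds stand at 55% of their change in bond order, and the saddle point has a synchronicity of 0.99 at the transition state. The blind forecast that the transition state would be late does not hold: the saddle point is central.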